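All the forecaster had was the drawn reaction, `O=C1CO[C@@](CC)(c2cccs2)c2[c:4](N1)[cH:6][cH:8]c(c2)-c1cc(C#N)cc(c1)F.[CH3:2]>>c1c(cc(F)cc1C1=[CH:8][C@@H:6]([C:4]2C(=C1)[C@](OCC(N2)=O)(CC)c1cccs1)[CH3:2])C#N`, with the changing bonds marked, and it saw none of the calculated numbers. It was asked for two things: the barrier, and the length of C6-C2 in the transition structure.

What happens here is an attack of a small carbon radical on a carbon of a six-membered aromatic ring.

The central benzene ring of the substrate is fused to a seven-membered ring that holds the amide group and an ether oxygen, and it also carries an aryl group with a fluorine and a cyano group. The methyl radical attacks C6, a ring carbon bearing hydrogen, which sits between C4, the carbon carrying the amide nitrogen, and C8, which also bears hydrogen. The new bond is C6-C2. In the product, C4-C6 and C6-C8 each drop to a single bond, and the unpaired electron is drawn on C4.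

The forecaster reasoned that attack would cost the ring its aromatic character, and that the new carbon-carbon bond would more than repay that cost. It expected an early transition state. The forecaster reasoned from the barrier for methyl adding to the parent ring. It thought that the donor at C4 and the extended conjugation should bring that barrier down a little. The forecaster thought that long-range attraction in so large a molecule should also help when energies are counted from the separated species. The forecaster concluded that an early transition state should leave C6-C2 long, much longer than in the product.

For the figures that come next, numbers mean gas-phase electronic energy, measured from the isolated molecules. The origin of the energies and geometries is OrbMol v2, which is a neural network potential.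

The addition has a barrier that comes to 7.2 kcal/mol. The blind forecast of 6.0 kcal/mol for the barrier was 1.2 kcal/mol too low. The barrier comes from a single starting conformer.

The step as drawn carries a -18.7 kcal/mol reaction energy between the isolated, relaxed molecules of the two sides.

Now the ring bonds at the attacked carbon. The calculation returns C4-C6 at 1.40 Å at the reactant end of the path, a C4-C6 distance of 1.43 Å at the transition state and a C4-C6 distance of 1.51 Å at the end of the path. On the other side of that carbon, the optimised structures carry a C6-C8 distance of 1.37 Å in the path's first minimum, a C6-C8 distance of 1.40 Å in the transition structure and a C6-C8 distance of 1.49 Å at the path's product end.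

The new bond between the methyl carbon and the ring shows C6-C2 measuring 1.55 Å at the end of the path and a C6-C2 distance of 2.19 Å at the transition state. The guess of 2.31 Å for C6-C2 turned out 0.12 Å too long. The potential was fitted to ωB97M-V/def2-TZVPD. A fit to DFT on steps of this kind raised the energy of the separated reactants by four tenths of a kcal/mol.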